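`CO[C:2](C)=[C:9]=O.COCC[CH:5]=[O:6]>>COCC[C@H:5]1[C@@:2](C)(OC)[C:9](=O)[O:6]1`

`CO[C:2](C)=[C:9]=O.COC(C[CH:5]=[O:6])OC>>COC(C[C@@H:5]1[C@:2](C)(OC)[C:9](=O)[O:6]1)OC`

Taken from left to right as drawn, the one reaction is a [2+2] cycloaddition of a ketene with a carbonyl compound to a beta-lactone and so is the other.

The single change between the two structures lies on the aldehyde: the methoxymethyl member carries a methoxymethyl group where the dimethoxymethyl member carries a dimethoxymethyl group, whose carbon bears a second methoxy group in place of a hydrogen. On the left-hand side of each reaction stand two molecules. One is the same ketene in both members, with C2 bearing a methyl and a methoxy group and joined by a double bond to C9. The other is an aldehyde with the double bond C5-O6, and a methylene carbon links C5 to the changed group. On the right-hand side of each reaction stands one molecule, a beta-lactone with a four-membered ring. It has two bonds that the left-hand side lacks: C2-C5 forms and C9-O6 forms. The reacting double bonds of the left-hand side are gone: C2-C9 drops to a single bond and C5-O6 drops to a single bond. The ring atoms are C2, C5, O6 and C9. The changed group stands on none of these atoms. It stands on an atom next to C5 in both members. The methylene carbon separates it from the aldehyde carbon C5 on the left-hand side and from the ring atom C5 on the right-hand side.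

Reactants and products keep their gas-phase structures, and the solvent model is applied to these in a single-point calculation; for both members the reaction energy is taken between the separate, relaxed molecules of the two sides, right-hand side less left-hand side; reaction energies are ranked with their signs, the more negative being the lower, and not ranked at 1.0 kcal/mol or less apart; the reaction energies compared are electronic ones, from the single level B3LYP-D3(BJ)/def2-SVP.

The methoxymethyl member has a reaction energy of -43.6 kcal/mol in the gas phase, the dimethoxymethyl member one of -45.0 kcal/mol; the dimethoxymethyl member's reaction energy is the lower of the two, by 1.4 kcal/mol.

The methoxymethyl member's reaction energy in a conductor-like polarizable continuum model of toluene amounts to -42.9 kcal/mol, the dimethoxymethyl member's to -44.1 kcal/mol; the two differ by 1.2 kcal/mol, with the dimethoxymethyl member the lower.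

Run the dimethoxymethyl member's reaction forwards and the methoxymethyl member's backwards, on paper: the energy of that exchange is the dimethoxymethyl member's reaction energy less the methoxymethyl member's.

From the gas phase to the conductor-like model of toluene, +0.7 kcal/mol is the shift of the methoxymethyl member's reaction energy and +0.9 kcal/mol that of the dimethoxymethyl member's; the difference reads -1.4 kcal/mol in the gas phase and -1.2 kcal/mol in the conductor-like model of toluene and so changes by 0.2 kcal/mol.

The count for this class covers 461 pairs built from 357 reactions: one reaction energy shifts by 0.2 kcal/mol and a pair's difference by 0.2 kcal/mol (median sizes); in eight pairs out of ten the difference changes by 0.4 kcal/mol at most; a lower member is named in the gas phase in 393 pairs; in the conductor-like model of toluene that member stays lower in 387, gives way in none, and the call is too close in 6; this pair was itself counted.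

Given a further pair from this class, the difference in the conductor-like model of toluene can be put equal to the one in the gas phase, a rule that is off by 0.4 kcal/mol or less eight times out of ten; of the 393 ranked pairs the ranking survives in 387; for a single reaction energy the median shift, 0.2 kcal/mol, is not above the 0.2 kcal/mol by which a difference changes; the counts compare one setting with the other and give no verdict on the continuum model.

In this pair the difference changes by 0.2 kcal/mol, within the rule's 0.4 kcal/mol; in the gas phase as in the conductor-like model of toluene, the lower reaction energy belongs to the dimethoxymethyl member.

How often such an estimate holds was counted on some computed cases of the class; for further cases it may hold less often.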